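The bonds that have to be made and broken are read off the labelled reaction `CC(=O)[C:8]#[N+:1][O-:5].C1CC([CH:7]=[CH2:2])C1>>CC(=O)[C:8]1=[N:1][O:5][C@H:7](C2CCC2)[CH2:2]1`. Two new bonds form, C8-C2 and O5-C7, and none is broken outright. The nitrile oxide `CC(=O)[C:8]#[N+:1][O-:5]` supplies a chain of three atoms, C8, N1 and O5. An acetyl group stands on C8, C8 is triply bonded to N1, N1 bears a formal positive charge, and O5 bears a formal negative charge. The alkene `[CH2:2]=[CH:7]C1CCC1` supplies two atoms: C7, which carries a cyclobutyl group, and the methylene end C2, joined to C7 by a double bond.

The new bonds tie the two ends of the chain to the two ends of the alkene. C8-C2 joins the carbon end of the chain to the methylene end, and O5-C7 joins the oxygen end to the substituted end. In the same step C8-N1 drops to a double bond and C2-C7 drops to a single bond. At the saddle point of this step the reacting atoms C8, N1, O5, C7 and C2 form a ring of five atoms.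

The product `CC(=O)[C:8]1=[N:1][O:5][C@H:7](C2CCC2)[CH2:2]1` is an isoxazoline and carries no formal charges. Its five-membered ring runs from C8 through N1, O5, C7 and C2 and closes back on C8. The acetyl group remains on C8, and the cyclobutyl group remains on C7, which now also bears O5 and is a stereocentre as drawn. C2 is the ring methylene between C7 and C8. No hydrogen moves: C7 keeps its one hydrogen and C2 its two. The four-membered ring stays intact, and every atom of both partners ends up in the one product. The height of the saddle point is the next question.

Energies are electronic, at B3LYP-D3(BJ)/def2-SVP; the barrier is counted from the complex of the two partners; each number in a solvent rests on single points at the gas-phase geometries and is set against the gas phase; 0.5 kcal/mol or less counts as about the same. The calculation gives this step a barrier of 10.3 kcal/mol in the gas phase. In kcal/mol, acetonitrile moves the barrier up 0.2 in the conductor-like model and up 0.3 in SMD, toluene up 0.1 and up 0.2: none by more than 0.5, so all four count as about the same as in the gas phase. By charge is meant the IAO charge. The labelled atoms as drawn are C8, N1 and O5 of the nitrile oxide and C7 and C2 of the alkene, where C8-C2 and O5-C7 form, C8-N1 drops to a double bond and C2-C7 drops to a single bond. The labelled atoms bear 0.21 e less charge, whatever its sign, at the transition state than at the reactant end of the path. In every 100 of the 7,221 steps computed alike whose labelled atoms bear over 0.10 e less charge, signs aside, at the transition state, acetonitrile in the conductor-like model lowers the barrier in 31, raises it in 32 and leaves it about the same in 37: this step belongs to the 37 with about the same barrier; in SMD acetonitrile leaves this step's barrier about the same.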